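`CCC(=O)[C@H:2]1[CH2:4][C:7](C(F)(F)F)=[N:3]1>>CCC(=O)/[CH:2]=[N:3]/[C:7](C(F)(F)F)=[CH2:4]`

`Fc1ccc([C@@H:2]2[CH2:4][C:7](C(F)(F)F)=[N:3]2)cc1>>Fc1ccc(/[CH:2]=[N:3]/[C:7](C(F)(F)F)=[CH2:4])cc1`

The two reactions drawn here belong to one class: read from left to right, each is a four-electron ring opening of a 1-azetine.

The ring, its trifluoromethyl group and the bonds that change are common to the propanoyl member and the 4-fluorophenyl member. Each reactant is a four-membered ring of three carbons and one nitrogen. Going round the ring from the nitrogen, N3 is bonded to C2, C2 to the methylene carbon C4, C4 to C7, and C7 to N3 through a double bond. C7 carries the trifluoromethyl group, and C2 carries one hydrogen and the group that differs. C4-C2 breaks, and no bond forms between atoms not already joined. The other ring bonds change as drawn: C4-C7 rises to a double bond, N3-C2 rises to a double bond, and C7-N3 drops to a single bond. The changed group stands directly on C2, an atom of the breaking bond. In the propanoyl member, C2 is bonded to a carbonyl carbon that carries an ethyl group. In the 4-fluorophenyl member, C2 is bonded to a benzene ring with a fluorine para to that attachment. Each product is an open chain: the methylene end C4 is doubly bonded to C7, C7 holds the trifluoromethyl group and is singly bonded to N3, and N3 is doubly bonded to C2, which holds the propanoyl group in one product and the 4-fluorophenyl group in the other.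

Both members' barriers are counted from the reactant at its lowest located minimum; which barrier is the lower is said only for gaps over 1.0 kcal/mol; the level and the medium stay the same throughout: B3LYP-D3(BJ)/def2-SVP, in the gas phase; both kinds of energy are computed on one set of geometries, optimised at B3LYP-D3(BJ)/def2-SVP, with the harmonic frequencies from there; for the free energies every molecule counts as an ideal gas at 1 atm and 298.15 K.

The propanoyl member comes to a barrier of 31.7 kcal/mol in electronic energy, the 4-fluorophenyl member to one of 25.4 kcal/mol: the two lie 6.3 kcal/mol apart, and the 4-fluorophenyl member has the lower barrier.

The barriers in free energy are 29.8 kcal/mol for the propanoyl member and 23.9 kcal/mol for the 4-fluorophenyl member; the gap is 5.9 kcal/mol, and the lower barrier is the 4-fluorophenyl member's.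

Between electronic energy and free energy the two barriers move by -1.9 kcal/mol (the propanoyl member) and -1.5 kcal/mol (the 4-fluorophenyl member); the gap, the 4-fluorophenyl member's barrier less the propanoyl member's, goes from -6.3 kcal/mol to -5.9 kcal/mol: a move of 0.4 kcal/mol.

Across 399 counted pairs of 336 reactions in this class, the sizes of the moves have these medians: 1.6 kcal/mol for a barrier, 0.3 kcal/mol for a gap; for eight of ten gaps the move is 0.7 kcal/mol or less; the order that is called in electronic energy, in 266 pairs, stands in free energy in 251, is turned round in none and is too close to call in 15; this pair is among those counted.

Should a further pair of this class come up, the gap in free energy is usually found within 0.7 kcal/mol of the gap in electronic energy; against a gap's 0.3 kcal/mol, a barrier's own median move is 1.6 kcal/mol: twice as much or more; the 0.7 kcal/mol comes from the spread of the gaps' moves and says nothing of the error of the harmonic treatment.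

This pair's own move of the gap, 0.4 kcal/mol, lies within the 0.7 kcal/mol that covers eight cases of ten; and the order stands: the lower barrier is the 4-fluorophenyl member's in electronic energy and in free energy.

How often such an estimate holds was counted on some computed cases of the class; for further cases it may hold less often.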